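What can be trusted before anything is computed? Only the drawing, so start there: `C[Si](C)(C)C[C:3]1=[CH:5][C@@H:6](C)[C:9](=[O:7])[CH2:4]1`. The ring has five atoms. The carbonyl carbon C9 carries O7 and has two ring neighbours. One is C4, a plain methylene carbon. The other is C6, which bears a methyl group and one hydrogen. C6 is bonded to C5, and C5 is joined by the ring's double bond to C3. C3 bears the trimethylsilylmethyl group and is bonded to C4, which closes the ring.

What has to change? The whole step is `C[Si](C)(C)C[C:3]1=[CH:5][C@@H:6](C)[C:9](=[O:7])[CH2:4]1>>C[Si](C)(C)C[C:3](/[CH:5]=[CH:6]\C)=[CH2:4].[C-:9]#[O+:7]`. C6-C9 breaks and C4-C9 breaks, and C9 leaves with O7 as carbon monoxide, `[C-]#[O+]`. C6-C5 rises to a double bond, C3-C4 rises to a double bond, C9-O7 rises to a triple bond, and C5-C3 drops to a single bond. The four remaining ring carbons end up as a diene that still carries both substituents.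

Where, then, is the fork? The list of bonds is the same on both paths, and a list of bonds alone cannot tell them apart. They part at the alkene that carries the methyl group. The Z-alkene path ends in `C=C(/C=C\C)C[Si](C)(C)C`, and the E-alkene path ends in `C=C(/C=C/C)C[Si](C)(C)C`. Each path has its own name, and the question is what that one difference does to the energy.

What would one expect from these structures alone? The forecaster reasoned that the two paths would differ only in the sense in which C6 turns as the ring opens. It reasoned that a methyl group turning outward would give the E-alkene and one turning inward would give the Z-alkene. The forecaster pictured the inward methyl being pushed toward the hydrogens on C4. That methyl should also pass near the departing carbon monoxide. The forecaster expected that the E-alkene path would have the lower barrier, and it expected that the Z-alkene path would lie above the other by a clear gap.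

Energies are needed now, and their terms must be fixed: barriers are counted from the reactant at its lowest located minimum; unless something else is named they are given in electronic energy, in the gas phase, at ωB97M-V/def2-TZVP//B3LYP-D3(BJ)/def2-SVP. The blind forecast that the E-alkene path would have the lower barrier holds: the barrier in electronic energy above the reactant at its lowest located minimum at ωB97M-V/def2-TZVP//B3LYP-D3(BJ)/def2-SVP in the gas phase on the E-alkene path, 54.5 kcal/mol, is lower than that on the Z-alkene path, 59.6 kcal/mol. Turning to the size of the separation, the blind forecast of 3.5 kcal/mol for the gap by which the E-alkene path would lie below the other, both barriers taken in electronic energy above the reactant at its lowest located minimum at ωB97M-V/def2-TZVP//B3LYP-D3(BJ)/def2-SVP in the gas phase, came out 1.6 kcal/mol too small, which counts as a hit. In the calculation, the barrier in electronic energy above the reactant at its lowest located minimum at ωB97M-V/def2-TZVP//B3LYP-D3(BJ)/def2-SVP in the gas phase of the E-alkene path lies 5.1 kcal/mol below that of the Z-alkene path, and the E-alkene path is favoured over the Z-alkene path, of the paths computed.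

A sceptic asks next whether this gap rests on one functional alone. A second set of energies exists for the same structures: the barrier in electronic energy above the reactant at its lowest located minimum at B3LYP-D3(BJ)/def2-SVP in the gas phase on the Z-alkene path, 55.4 kcal/mol, is higher than that on the E-alkene path, 50.6 kcal/mol. And what of the end points of the two paths? The reaction energy in electronic energy between the separate, relaxed molecules of the two sides at ωB97M-V/def2-TZVP//B3LYP-D3(BJ)/def2-SVP in the gas phase on the E-alkene path, 24.2 kcal/mol, is lower than that on the Z-alkene path, 27.7 kcal/mol.

Two energies still tell nothing about shape, and what has to be known now is the geometry at each saddle point. Any statement on how far a bond has come needs its yardstick: the bond orders are of Wiberg's kind, in the IAO basis, at B3LYP-D3(BJ)/def2-SVP. One optimised structure has lengths of 2.11 Å for C6-C9 and 2.17 Å for C4-C9 at the Z-alkene transition state. The second has lengths of 2.14 Å for C6-C9 and 2.09 Å for C4-C9 at the E-alkene transition state. C6-C9 and C4-C9 are about equally far along at the E-alkene transition state. What do the two paths share here? The transition state is central in both paths, and the two paths are about the same in the C6-C9 distance, the mean share of their change in bond order that the two breaking bonds have made and the synchronicity, all at the transition state.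

One distance remains to be inspected. C4-C9 at the E-alkene transition state, 2.09 Å, is shorter than that bond at the Z-alkene transition state, 2.17 Å. Does the C4-C9 distance at the transition state go along with the barrier in this pair?

In this pair the lower barrier in electronic energy above the reactant at its lowest located minimum at ωB97M-V/def2-TZVP//B3LYP-D3(BJ)/def2-SVP in the gas phase goes with the shorter C4-C9 distance at the transition state.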